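`C=C/[CH:6]=[N+:7](/C)[CH2-:1].FC(F)(F)[CH:9]=[CH2:4]>>C=C[C@@H:6]1[N:7](C)[CH2:1][CH2:4][C@H:9]1C(F)(F)F`

`C/[N+:7]([CH2-:1])=[CH:6]/[C:5](C)=O.FC(F)(F)[CH:9]=[CH2:4]>>C[N:7]1[CH2:1][CH2:4][C@H:9](C(F)(F)F)[C@H:6]1[C:5](C)=O`

The pair shown is made of two reactions of a single class: from left to right as drawn, a 1,3-dipolar cycloaddition of an azomethine ylide to an alkene each time.

Both the vinyl member and the acetyl member take the same alkene on the left-hand side, with its trifluoromethyl group on C9 and C4 as the bare methylene end. Its partner on that side is an azomethine ylide with a methyl group on N7, a carbon-nitrogen double bond to C6, and a negatively charged methylene carbon, C1, on the positively charged N7. On the right-hand side of each reaction stands one neutral molecule, with a saturated ring of five atoms running N7, C1, C4, C9, C6. The new bonds are the same in both: C6-C9 forms and C1-C4 forms. C9-C4 drops to a single bond, the carbon-nitrogen double bond at C6 is drawn single on the right-hand side, and the two formal charges are gone. The one group that is changed is the group on C6. The vinyl member has a vinyl group there, the acetyl member an acetyl group, joined to C6 through its carbonyl carbon C5. On both sides of the reaction that group sits directly on C6, an atom that gains a new bond, and on the right-hand side it hangs off the ring.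

Reactants and products keep the structures optimised at B3LYP-D3(BJ)/def2-SVP, where their harmonic frequencies are computed as well; only the kind of energy changes; level and medium stay B3LYP-D3(BJ)/def2-SVP and the gas phase; a reaction energy is, for both members, the difference between the separate, relaxed molecules of the two sides, left-hand side subtracted from right-hand side; lower means further towards the negative; at 1.0 kcal/mol or less apart, two reaction energies are too close to call; each free energy is that of ideal gases at 1 atm and 298.15 K; where two molecules become one, the free motion of two is traded for vibration in one, and the entropy so lost puts the reaction energy in free energy above the electronic one.

In electronic energy the vinyl member shows a reaction energy of -65.5 kcal/mol, the acetyl member one of -54.6 kcal/mol; the vinyl member's reaction energy is the lower of the two, by 10.9 kcal/mol.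

In free energy, -45.8 kcal/mol is computed as the reaction energy of the vinyl member, -36.4 kcal/mol as that of the acetyl member; the difference comes to 9.4 kcal/mol, and the lower value belongs to the vinyl member.

The difference, the acetyl member's reaction energy less the vinyl member's, is itself a reaction energy: that of a formal exchange, the acetyl member's reaction run forwards and the vinyl member's run backwards.

From electronic energy to free energy, +19.7 kcal/mol is the shift of the vinyl member's reaction energy and +18.2 kcal/mol that of the acetyl member's: the difference goes from +10.9 kcal/mol to +9.4 kcal/mol, a change of 1.5 kcal/mol.

For this class the count runs over 381 pairs, which draw on 354 reactions: this change of the kind of energy shifts a reaction energy by 18.6 kcal/mol and the difference within a pair by 0.5 kcal/mol, median sizes; in eight pairs out of ten the difference changes by at most 1.0 kcal/mol; ranking is possible in electronic energy for 298 pairs: in free energy the ranking comes out the same in 278, opposite in none, too close to call in 20; that count includes this pair.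

Looking ahead to the next pair of this class, carry the difference in electronic energy over unchanged; eight times out of ten the difference in free energy lies within 1.0 kcal/mol of that; in 278 of the 298 ranked pairs the lower member stays the same; single reaction energies are shifted at least twice as much, 18.6 kcal/mol against 0.5 kcal/mol in the median; the accuracy of the harmonic treatment is not what these counts test.

This pair's own difference changes by 1.5 kcal/mol between the two settings, outside the rule's 1.0 kcal/mol; the vinyl member stays the lower member, in electronic energy and in free energy.

How often such an estimate holds was counted on some computed cases of the class; for further cases it may hold less often.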